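The groups around the reacting atoms can be read straight off the drawing, `COC[n:4]1[n:1][c:2](C)[o:6][c:5]1=O>>COC[N-:4][N+:1]#[C:2]C.O=[C:5]=[O:6]`: a methoxymethyl group on N4, a methyl group on C2, and a carbonyl oxygen on C5. As drawn, from left to right, this step is a loss of carbon dioxide from a 1,3,4-oxadiazol-2(3H)-one to a nitrile imine.

The starting material `COC[n:4]1[n:1][c:2](C)[o:6][c:5]1=O` is a single molecule with a five-membered ring and no formal charge. Going round the ring, N4 is joined to N1, N1 to C2, C2 to the ring oxygen O6, O6 to the carbonyl carbon C5, and C5 back to N4. So C5 stands between N4 and O6, and C2 stands between N1 and O6. The ring oxygen and the carbonyl carbon are therefore each tied to the rest of the ring by one bond that can be cut. The methoxymethyl group is attached to N4 through its methylene end, and its ether oxygen stands one carbon away from the ring. Neither this group nor the methyl group on C2 gains or loses a bond in the step.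

Two bonds break: C2-O6 and N4-C5. C5-O6 rises to a double bond, and C5 leaves with O6 and the carbonyl oxygen as `O=C=O`. The other three ring atoms remain in an open chain, `C[C:2]#[N+:1][N-:4]COC`. There, C2-N1, a double bond in the ring, is a triple bond; N1 bears a formal positive charge, and N4 a formal negative charge beside its methoxymethyl group.

The geometries come from B3LYP-D3(BJ)/def2-SVP; the barriers, electronic energies in the gas phase, count from the reactant at its lowest located minimum. At M06-2X/def2-TZVP this step's barrier is 56.0 kcal/mol, at ωB97M-V/def2-TZVP 57.5 kcal/mol: a move by +1.5 kcal/mol. That move has a median of +0.8 kcal/mol in its class (82 steps computed alike) and runs from +0.5 kcal/mol to +1.4 kcal/mol in eight of ten: this step lies over the upper end of that span. The barrier at M06-2X/def2-TZVP with the class's median added came within 0.6 kcal/mol of the barrier at ωB97M-V/def2-TZVP in eight of ten or more of these steps: allow for as much on a next step of the class. On this step itself 56.0 kcal/mol with the median added gives 56.8 kcal/mol, 0.7 kcal/mol from the 57.5 kcal/mol at ωB97M-V/def2-TZVP: outside that allowance; without the median added the miss is 1.5 kcal/mol; this step is one of the 82 steps counted.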